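The forecaster saw the structures and the bonds that change. It saw the level and the medium too. It saw no number of the calculation. I start where it started, with the reaction as drawn: `[NH:3]=[CH2:5].CC(C)(O)[CH:9]([OH:1])[CH2:8]C>>C[CH2:8][CH2:5][NH2:3].CC(C)(O)[CH:9]=[O:1]`. Partner A is `C[CH2:8][CH:9]([OH:1])C(C)(C)O`, which bears O1, H1, C8 and C9, and partner B is `[CH2:5]=[NH:3]`, which bears N3 and C5.

I read the drawing. In partner A, C9 carries O1 and C8, and O1 carries H1. C8 is the methylene end of an ethyl group on C9. In partner B, C5 and N3 share a double bond. H1 has to leave O1 and land on N3. C8 has to leave C9 and land on C5. So C5-C8 forms, N3-H1 forms, C9-C8 breaks and O1-H1 breaks. C9-O1 rises to a double bond, and C5-N3 drops to a single bond. Two bonds form and two break. Going round, O1, H1, N3, C5, C8 and C9 make a ring of six atoms at the transition state. I commit to that much.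

Now the forecaster's thinking. The forecaster pictured one cyclic transfer through a single transition state. The forecaster reasoned that moving a carbon would be costly. A carbon-carbon bond would be partly broken while its replacement would be only partly formed. Carbon should be a poor bridging atom compared with hydrogen. N3 should take up the proton well, and that should ease the hydrogen's part. The forecaster concluded that the carbon's move would govern the barrier. The forecaster judged that the bonds lost and gained would roughly balance. The step should then be close to thermoneutral, and the transition state should sit centrally. C5-C8 was expected to be stretched past a normal single bond. O1-H1 was expected to be elongated yet unsevered, and the proton should be roughly shared between O1 and N3.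

I turn to the calculation and go bond by bond. Take C5-C8. The optimised structures have a C5-C8 distance of 1.54 Å at the product end of the path and a C5-C8 distance of 2.34 Å at the transition state. The forecast of 2.15 Å for C5-C8 is 0.19 Å shorter than the calculated value. Now O1-H1. The optimised structures have an O1-H1 distance of 0.98 Å at the reactant end of the path and an O1-H1 distance of 1.48 Å at the transition state. The forecast of 1.25 Å for O1-H1 is 0.23 Å shorter than the calculated value. The same saddle point has an N3-H1 distance of 1.10 Å and a C9-C8 distance of 2.12 Å.

Lengths done, I ask how far each bond has come. Bond orders are Wiberg bond orders in the IAO basis and charges are IAO charges, at B3LYP-D3(BJ)/def2-SVP. The two bonds that shift in order go on the page straight away: the saddle point shows C9-O1 with a bond order of 1.41 at the transition state and C5-N3 with a bond order of 1.53. For the forming bond and the breaking bond on carbon, C5-C8 has covered 32% of the way to its product bond order, and C9-C8 has covered 50% of the way to its product bond order. On the hydrogen's side, N3-H1 has covered 70% of the way to its product bond order, and O1-H1 has covered 73% of the way to its product bond order. On average the four forming and breaking bonds stand at 56% of their change in bond order. The blind forecast that the transition state would be central holds: this is a central transition state. Along the path O1-H1 and N3-H1 change together. Along the path N3-H1 changes before C5-C8. Charge moves between the partners as well. Partner B has given up 0.14 e of charge at the transition state, and partner A has taken up 0.14 e of charge at the transition state.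

Energy comes last, and I fix the convention for it. Barriers are counted from the separated molecules; unless something else is named they are given in electronic energy, in the gas phase, at M06-2X/def2-TZVP//B3LYP-D3(BJ)/def2-SVP. The bill opens with an electronic distortion energy of partner A of 115.4 kcal/mol at B3LYP-D3(BJ)/def2-SVP in the gas phase. Next comes an electronic distortion energy of partner B of 6.5 kcal/mol at B3LYP-D3(BJ)/def2-SVP in the gas phase. Against these stands an electronic interaction energy of -69.0 kcal/mol between the two distorted partners at the transition state at B3LYP-D3(BJ)/def2-SVP in the gas phase. The 115.4 kcal/mol of electronic energy to distort partner A, the 6.5 kcal/mol of electronic energy to distort partner B and the electronic interaction energy of -69.0 kcal/mol between them add up to the barrier of 52.9 kcal/mol in electronic energy above the separated molecules at B3LYP-D3(BJ)/def2-SVP in the gas phase. The calculation ends on a barrier of 63.7 kcal/mol in electronic energy above the separated molecules at M06-2X/def2-TZVP//B3LYP-D3(BJ)/def2-SVP in the gas phase. The blind forecast of 42.0 kcal/mol for the barrier in electronic energy above the separated molecules at M06-2X/def2-TZVP//B3LYP-D3(BJ)/def2-SVP in the gas phase lies 21.7 kcal/mol under the calculated value.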